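Bonds to track in `c1c(Oc2ccccc2)ccc(-c2c3c(ncc(C4=CN(CCC4)C([CH:8]=[CH2:1])=O)c3sc2)N)c1.C1C[CH:9]CCC1>>[CH:8]([CH2:1][CH:9]1CCCCC1)C(N1CCCC(=C1)c1cnc(N)c2c(csc12)-c1ccc(Oc2ccccc2)cc1)=O`: C1-C9 forms, and C1-C8 turns into a single bond. No bond is drawn as breaking. In kind, the step is an addition of a carbon radical at the methylene end of an alkene that bears a carbonyl group.

Now the neighbours. C1 is the methylene carbon, bonded to C8 and two hydrogens. C8 carries the carbonyl group, whose carbon sits on the nitrogen of a six-membered ring. That ring has its own carbon-carbon double bond, which bears a fused ring system with an amino group and a phenoxyphenyl group. C9 is the radical carbon of the cyclohexyl radical, a six-membered ring. In the reactants, C1 and C9 lie on two separate molecules. In the product, C9 is bonded to C1, and C8 is the radical carbon, next to the carbonyl group.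

Open questions for later me: how close are C1 and C9 at the transition state, and how long is C1-C8 there? What is the barrier? Where does the step finish in energy?

For reference, the drawn double bond shows C1-C8 at 1.33 Å at the start of the path. The transition state has C1-C9 at 2.35 Å at the transition state and C1-C8 at 1.35 Å at the saddle. On the product side, the optimised structure shows C1-C9 measuring 1.55 Å in the path's last minimum and C1-C8 at 1.48 Å at the product end of the path.

Now the energies: the scale is gas-phase electronic energy, from the partners' complex. A neural network potential named OrbMol v2 provided both geometries and energies. As for the height, the step has a barrier that comes to 2.7 kcal/mol. And for where it finishes, the computation shows a reaction energy of -26.8 kcal/mol between the path's two minima. The barrier starts from one arrangement and conformer of the partners, and a lower one is not ruled out. The potential imitates ωB97M-V/def2-TZVPD.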